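`O=c1o[cH:3][cH:7][cH:5][cH:8]1.Cc1ccc([CH:2]=[CH2:1])cc1>>Cc1ccc([C@H:2]2[C@@H:8]3C(=O)O[C@@H:3]([CH:7]=[CH:5]3)[CH2:1]2)cc1`

`O=c1o[cH:3][cH:7][cH:5][cH:8]1.Cl[CH:2]=[CH2:1]>>O=C1O[C@H:3]2[CH:7]=[CH:5][C@@H:8]1[C@H:2](Cl)[CH2:1]2`

Read from left to right, both reactions drawn here are of one class: each is a Diels-Alder reaction of a 2-pyrone with an alkene.

One change separates the two structures: the group on C2 of the alkene. In the 4-methylphenyl member, C2 bears a benzene ring with a methyl group para to the point of attachment, which makes that alkene a substituted styrene. In the chloro member, C2 bears a chlorine atom, and the alkene is vinyl chloride. The changed group stands directly on a reacting atom: C2 takes a new bond in each member. C1, the other alkene carbon, is a plain methylene end in each.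

The partner is the same pyrone in both, a six-membered ring of five carbons and one oxygen, with a carbonyl group on a carbon next to the ring oxygen. From that oxygen the ring runs through C3, C7, C5 and C8 to the carbonyl carbon, with double bonds drawn at C7-C3 and C8-C5. C3 and C8 are the diene ends.

Bond changes, same for both: C8-C2 forms and C3-C1 forms, and nothing breaks outright. C2-C1, C7-C3 and C8-C5 each drop to a single bond, and C5-C7 rises to a double bond.

Each product is a bridged bicyclic lactone. C3 and C8 are its bridgeheads, linked through C5-C7, through C2-C1, and through the ring oxygen and carbonyl carbon. The changed group ends up on C2, next to bridgehead C8.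

One set of geometries, from B3LYP-D3(BJ)/def2-SVP, serves both levels; all barriers here are electronic energies in the gas phase; at 1.0 kcal/mol or less a gap counts as too close to call; the two barriers have one kind of zero: the separated molecules.

The barriers at B3LYP/def2-SVP are 24.3 kcal/mol for the 4-methylphenyl member and 26.3 kcal/mol for the chloro member; the gap is 2.0 kcal/mol, and the lower barrier is the 4-methylphenyl member's.

At B3LYP-D3(BJ)/def2-SVP, the 4-methylphenyl member has a barrier of 13.3 kcal/mol and the chloro member one of 17.2 kcal/mol: the two lie 3.9 kcal/mol apart, and the 4-methylphenyl member has the lower barrier.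

The change from B3LYP/def2-SVP to B3LYP-D3(BJ)/def2-SVP moves the 4-methylphenyl member's barrier by -11.0 kcal/mol and the chloro member's by -9.1 kcal/mol; the gap, the chloro member's barrier less the 4-methylphenyl member's, goes from +2.0 kcal/mol to +3.9 kcal/mol: a move of 1.9 kcal/mol.

With 178 pairs of 125 reactions of this class counted, a barrier's move has a median size of 11.0 kcal/mol, a gap's move one of 0.8 kcal/mol, and eight of ten gaps move by no more than 1.4 kcal/mol; where the gap is called at B3LYP/def2-SVP, in 122 pairs, the order holds at B3LYP-D3(BJ)/def2-SVP in 107, turns in 1 and is too close to call in 14; the count holds this pair too.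

Turning to a further pair of the class, the gap at B3LYP-D3(BJ)/def2-SVP is estimated as the gap at B3LYP/def2-SVP, plus or minus 1.4 kcal/mol in eight cases of ten; a barrier by itself moves by 11.0 kcal/mol in the median, at least twice as far as a gap (0.8 kcal/mol); these numbers leave aside how near either level comes to the truth.

Worked on this pair: a move of 1.9 kcal/mol, beyond the 1.4 kcal/mol that eight of ten keep; the pair's order holds: the 4-methylphenyl member has the lower barrier at B3LYP/def2-SVP and at B3LYP-D3(BJ)/def2-SVP.

How often such an estimate holds was counted on some computed cases of the class; for further cases it may hold less often.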